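`C[c:9]1o[c:7](C)[cH:2][cH:1]1.CC/[CH:4]=[N:8]/C`

Two bonds, C9-C4 and C7-N8, have to be made in `C[c:9]1o[c:7](C)[cH:2][cH:1]1.CC/[CH:4]=[N:8]/C>>CC[C@H:4]1[C@:9]2(C)O[C@@:7](C)([CH:2]=[CH:1]2)[N:8]1C`. The furan `C[c:9]1o[c:7](C)[cH:2][cH:1]1` offers C9 and C7, the two ring carbons that flank the ring oxygen, each with a methyl group on it. C1 and C2 link those two carbons along the other edge of the ring. The imine `CC/[CH:4]=[N:8]/C` offers C4, which carries the ethyl group and a hydrogen, and N8, which carries a methyl group.

No bond is drawn as broken outright. The rest of the work is a shift among bonds already there. C4-N8 drops to a single bond. C9-C1 drops to a single bond, and so does C2-C7. C1-C2 rises to a double bond. Read the product atom by atom and the job looks like this: C4, N8, C7, C2, C1 and C9 make up a new six-membered ring, and the ring oxygen stays on as a bridge between C7 and C9. C7 ends up holding both the oxygen and N8, while C9 holds the oxygen and C4. Both of these carbons keep their methyl groups, so each ends up with four bonds to atoms other than hydrogen.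

The fork lies in the name of the path, with the same atoms joined on each. The endo path leads to `CC[C@@H:4]1[N:8](C)[C@:7]2(C)[CH:2]=[CH:1][C@@:9]1(C)O2` and the exo path leads to `CC[C@@H:4]1[N:8](C)[C@@:7]2(C)[CH:2]=[CH:1][C@:9]1(C)O2`. The two drawings have the same connections and differ in their stereochemistry. Anyone planning this reaction has a short list of questions. How high is the barrier on each path? Which path comes out ahead in the calculation? How evenly do C9-C4 and C7-N8 grow on each path? Where does the charge sit at each saddle point?

For the bookkeeping of bonds and charges, the bond orders are of Wiberg's kind, in the IAO basis and the charges are IAO charges, at B3LYP-D3(BJ)/def2-SVP. On each path the reacting atoms form a ring of six atoms at the saddle point. How far along the road does that point lie? The transition state is central in both paths.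

Now walk the endo path up to its saddle point, where the furan carbon that meets N8 carries a charge of 0.25 e on C7 at the endo transition state. Walk the exo path the same way and its saddle point holds a charge of 0.27 e on C7 at the exo transition state.

Next comes the height of each saddle point. Unless something else is named, barriers are counted from the separated molecules and given in electronic energy, in the gas phase, at ωB97M-V/def2-TZVP//B3LYP-D3(BJ)/def2-SVP. With that in place, from the endo path to the exo path the barrier in electronic energy above the separated molecules at ωB97M-V/def2-TZVP//B3LYP-D3(BJ)/def2-SVP in the gas phase goes down by 3.4 kcal/mol, from 30.8 kcal/mol to 27.4 kcal/mol. For this pair, the exo path is favoured over the endo path, of the paths computed.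

What of the products themselves? The endo adduct comes out with a reaction energy of -3.0 kcal/mol in electronic energy between the separate, relaxed molecules of the two sides at ωB97M-V/def2-TZVP//B3LYP-D3(BJ)/def2-SVP in the gas phase on the endo path. The exo adduct comes out with a reaction energy of -4.0 kcal/mol in electronic energy between the separate, relaxed molecules of the two sides at ωB97M-V/def2-TZVP//B3LYP-D3(BJ)/def2-SVP in the gas phase on the exo path.

What sets the two saddle points apart? Start with what they share: the two paths are about the same in the mean share of their change in bond order that the two forming bonds have made, the charge on C9 and the charge on C4, all at the transition state. The differences lie in two other readings.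

Take the balance between the two new bonds. The synchronicity at the exo transition state, 0.95, is larger than that at the endo transition state, 0.78. On the exo path, C9-C4 and C7-N8 are about equally far along at the exo transition state.

Now look at the nitrogen, the atom that starts out doubly bonded to C4. The charge on N8 at the exo transition state, -0.32 e, is more positive than that at the endo transition state, -0.36 e.

One further look belongs to the method used for the geometries. The barrier in electronic energy above the separated molecules at B3LYP-D3(BJ)/def2-SVP in the gas phase on the exo path, 25.2 kcal/mol, is lower than that on the endo path, 28.7 kcal/mol.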